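What can be read from the drawing alone, before any number is admitted? One reaction is `C[C:2]#[N+:8][CH2-:1].C/[CH:5]=[CH:3]\C(F)(F)F>>C[C:2]1=[N:8][CH2:1][C@H:3](C(F)(F)F)[C@@H:5]1C`. Its alkene, `C/[CH:5]=[CH:3]\C(F)(F)F`, bears a methyl group on C5 and a trifluoromethyl group on C3. The other reaction is `C[C:2]#[N+:8][CH2-:1].CCC(=O)/[CH:3]=[CH:5]\C>>CCC(=O)[C@@H:3]1[CH2:1][N:8]=[C:2](C)[C@@H:5]1C`, with the same `[CH2-:1][N+:8]#[C:2]C` and the alkene `CCC(=O)/[CH:3]=[CH:5]\C`: the methyl group stays on C5, and a propanoyl group stands on C3. In each reaction two bonds form, C1-C3 and C2-C5. The varied group sits directly on an atom that gains a bond. Each product is drawn with a five-membered ring.

What should such a change do? The forecaster reasoned that the filled orbital of the dipole would meet the empty orbital of the alkene. It reasoned that the propanoyl carbonyl would be conjugated with the double bond and would lower that empty orbital by pulling electron density out of it. The forecaster thought that the trifluoromethyl group would withdraw only inductively and would lower the orbital somewhat. The forecaster expected the propanoyl member to have the lower barrier and guessed a figure for the gap.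

The setting, unless another is named: electronic energy, ωB97M-V/def2-TZVP//B3LYP-D3(BJ)/def2-SVP, the gas phase, with a barrier measured from the separated molecules. On the ordering of the two barriers, the blind forecast that the propanoyl member would have the lower barrier holds: the barrier in electronic energy above the separated molecules at ωB97M-V/def2-TZVP//B3LYP-D3(BJ)/def2-SVP in the gas phase for the trifluoromethyl member, 2.1 kcal/mol, is higher than that for the propanoyl member, 0.3 kcal/mol. The blind forecast of 4.0 kcal/mol for the gap by which the propanoyl member would lie below the other, both barriers taken in electronic energy above the separated molecules at ωB97M-V/def2-TZVP//B3LYP-D3(BJ)/def2-SVP in the gas phase, came out 2.2 kcal/mol too large. What, then, does swapping the group on C3 do? The barrier in electronic energy above the separated molecules at ωB97M-V/def2-TZVP//B3LYP-D3(BJ)/def2-SVP in the gas phase of the propanoyl member lies 1.8 kcal/mol below that of the trifluoromethyl member.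

A barrier alone leaves open what the saddle points look like, and each needs a look of its own. The charges are IAO charges and the bond orders are of Wiberg's kind, in the IAO basis, at B3LYP-D3(BJ)/def2-SVP. How far has C1-C3, the bond that reaches the changed atom, come in each member? The share of its change in bond order that C1-C3 has made at the transition state of the trifluoromethyl member, 19%, is larger than that at the transition state of the propanoyl member, 13%. What about the other new bond and the atoms at the changed end? The two members are about the same in the share of its change in bond order that C2-C5 has made, the charge on C1 and the charge on C3, all at the transition state. Two atoms remain to be checked, C2 and C5. The trifluoromethyl member shows C2 with a charge of 0.05 e at the transition state of the trifluoromethyl member and C5 with a charge of -0.10 e. The propanoyl member shows C2 with a charge of 0.07 e at the transition state of the propanoyl member and C5 with a charge of -0.08 e.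

Where on the path do these structures stand? The transition state is early in both members. And where does the step end? The reaction energy in electronic energy between the separate, relaxed molecules of the two sides at ωB97M-V/def2-TZVP//B3LYP-D3(BJ)/def2-SVP in the gas phase for the propanoyl member, -76.7 kcal/mol, is higher than that for the trifluoromethyl member, -80.0 kcal/mol. One check is left: how do the two barriers look at the method used for the geometries? The barrier in electronic energy above the separated molecules at B3LYP-D3(BJ)/def2-SVP in the gas phase for the propanoyl member, -2.8 kcal/mol, is lower than that for the trifluoromethyl member, -1.4 kcal/mol.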